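The bonds to be made and broken are read from the labelled atoms of the reaction as drawn: `C[c:4]1[n:3][n:6][cH:10][n:8][n:11]1.C[C:9]#[C:5]CO>>C[C@:4]12[N:3]=[N:6][C@H:10]([N:8]=[N:11]1)[C:9](C)=[C:5]2CO`. The step drawn here, read from left to right, is a Diels-Alder reaction of an azine with an alkyne. The azine `C[c:4]1[n:3][n:6][cH:10][n:8][n:11]1` is a six-membered ring of four nitrogen atoms and two carbon atoms. Its ring carbons are C4, which carries a methyl group, and C10, which carries a hydrogen; N3 and N11 are the neighbours of C4, and N6 and N8 are those of C10. The alkyne `C[C:9]#[C:5]CO` has its triple bond between C9, which carries a methyl group, and C5, which carries a hydroxymethyl group. Two bonds form: C4-C5 and C10-C9. Each joins a ring carbon of the azine to a carbon of the alkyne. None of the drawn connections is gone in the product `C[C:9]1=[C:5](CO)[C@:4]2(C)[N:11]=[N:8][C@H:10]1[N:6]=[N:3]2`; what differs there is the bond order. C5-C9 is a double bond on the product side. N3-N6 and N11-N8 are double bonds as well, while C4-N3, C4-N11, N6-C10 and N8-C10 are single bonds. C4 and C10 are the bridgeheads of a bicyclic skeleton whose three bridges, each of two atoms, are N3-N6, N11-N8 and C5-C9. All energies are electronic energies in the gas phase; reaction energies are differences between the separate, relaxed molecules of the two sides; the two levels differ in how the energy is computed, not in the structures: the geometries are those of B3LYP-D3(BJ)/def2-SVP. For this step the calculation gives a reaction energy of -40.0 kcal/mol at B3LYP-D3(BJ)/def2-SVP and of -33.8 kcal/mol at B3LYP-D3(BJ)/def2-TZVP; the shift is +6.2 kcal/mol. For this class (182 counted steps), the same change of level shifts the reaction energy by +5.2 kcal/mol in the median, by +4.1 kcal/mol to +6.1 kcal/mol in eight of ten; this step, one of those counted, lies over that span. Given a further step of the class, the class's rule gives that step's reaction energy at B3LYP-D3(BJ)/def2-TZVP as the one at B3LYP-D3(BJ)/def2-SVP plus 5.2 kcal/mol, allowing 1.1 kcal/mol, that span's farthest reach from its median; that margin is on the change of level alone. On this step: -40.0 kcal/mol plus 5.2 kcal/mol gives -34.8 kcal/mol; at B3LYP-D3(BJ)/def2-TZVP the calculation gives -33.8 kcal/mol, a gap of 1.0 kcal/mol, inside the margin; taken over unchanged, the value at B3LYP-D3(BJ)/def2-SVP would lie 6.2 kcal/mol from the one at B3LYP-D3(BJ)/def2-TZVP; a step beyond the span's end nearer the median can still lie inside the margin, which is the span's longer side.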